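Student: Which atoms of these two molecules join up, and what does the product look like?

Tutor: Start with the groups, read off the drawing: `[N-:7]=[N+:2]=[O:6].CO/[CH:3]=[CH:8]/C>>CO[C@H:3]1[N:7]=[N:2][O:6][C@@H:8]1C`. C3 carries a methoxy group and C8 a methyl group, and these two carbons share the double bond of the alkene, `C/[CH:8]=[CH:3]/OC`, with the methoxy and methyl groups trans across it. The step drawn here, read from left to right, is a 1,3-dipolar cycloaddition of nitrous oxide to an alkene. The other partner, `[N-:7]=[N+:2]=[O:6]`, is a neutral chain of three atoms: N7 at one end with the negative formal charge, N2 in the middle with the positive one, and O6 at the other end. The product side holds one molecule, `CO[C@H:3]1[N:7]=[N:2][O:6][C@@H:8]1C`, with a five-membered ring made of C3, N7, N2, O6 and C8. Two bonds form: N7-C3 and O6-C8. In the same step, O6-N2 drops to a single bond and C8-C3 drops to a single bond. Both formal charges are gone from the product, and C3 and C8 are stereocentres as drawn.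

Each reaction energy is taken between the separate, relaxed molecules of the two sides; the energies are electronic, in the gas phase; the two levels differ in how the energy is computed, not in the structures: the geometries are those of B3LYP-D3(BJ)/def2-SVP. At B3LYP/def2-SVP this step's reaction energy is -3.1 kcal/mol; at B3LYP-D3(BJ)/def2-SVP it is -6.9 kcal/mol: a shift of -3.8 kcal/mol. Within the class, over 284 counted steps, the shift has its median at -5.0 kcal/mol; -6.1 kcal/mol to -4.0 kcal/mol holds eight of ten; this step is among those counted and lies over that span. As to a further step of the class, take 5.0 kcal/mol off its reaction energy at B3LYP/def2-SVP to estimate the one at B3LYP-D3(BJ)/def2-SVP, allowing 1.1 kcal/mol, that span's farthest reach from its median; such a margin covers the move from one level to the other and says nothing of the error left at the second. Worked on this step, -3.1 kcal/mol less 5.0 kcal/mol makes -8.1 kcal/mol; at B3LYP-D3(BJ)/def2-SVP the calculation gives -6.9 kcal/mol, 1.2 kcal/mol away, outside the margin; taken over unchanged, the value at B3LYP/def2-SVP would lie 3.8 kcal/mol from the one at B3LYP-D3(BJ)/def2-SVP.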